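Start with the alkene, `C[C:7](C)=[CH:3]c1ccccc1Cl`. C7 carries two methyl groups. C3 carries one hydrogen and a phenyl ring with a chlorine on the position next to its link to C3. The alkene's two ends therefore look quite different as drawn.

The partner is the three-atom chain `[CH:6]#[N+:8][S-:5]`. C6 sits at one end with its single hydrogen, N8 stands in the middle with a formal positive charge, and S5 sits at the other end with a formal negative charge. C6 and N8 are drawn with a triple bond, N8 and S5 with a single one.

The two ends of the chain can land on the two alkene carbons in two ways. On the methyl-bearing carbon at carbon path, C6-C7 forms and S5-C3 forms, giving `C[C:7]1(C)[CH:6]=[N:8][S:5][C@@H:3]1c1ccccc1Cl`. On the methyl-bearing carbon at sulfur path, C6-C3 forms and S5-C7 forms, giving `C[C:7]1(C)[S:5][N:8]=[CH:6][C@@H:3]1c1ccccc1Cl`. In both, C6-N8 drops to a double bond and C3-C7 drops to a single bond. Each path makes one new carbon-carbon bond and one new carbon-sulfur bond. Either way the drawn product has a five-membered ring. The two products differ in the ring carbon bonded to sulfur: it bears the chlorophenyl group in the first and the two methyl groups in the second.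

So which way should it go, judging from the drawings alone? The forecaster reasoned that a bond from the small C6 to C7 would press the two methyl groups against the incoming chain. It reasoned that a bond from S5 to C7 would be a longer contact and would hold those groups farther away. The forecaster argued that C6 should be the electrophilic end and should prefer the benzylic C3. The forecaster thought that the ring on C3 could spread the developing charge. It thought that S5 should go to the carbon with the two methyl groups. The forecaster expected that the methyl-bearing carbon at sulfur path would have the lower barrier. It guessed a definite value for the gap between the two barriers.

Energies are given in electronic energy at ωB97M-V/def2-TZVP//B3LYP-D3(BJ)/def2-SVP in the gas phase, unless something else is named, and a barrier is counted from the separated molecules. The blind forecast that the methyl-bearing carbon at sulfur path would have the lower barrier holds: the barrier in electronic energy above the separated molecules at ωB97M-V/def2-TZVP//B3LYP-D3(BJ)/def2-SVP in the gas phase on the methyl-bearing carbon at carbon path, 12.0 kcal/mol, is higher than that on the methyl-bearing carbon at sulfur path, 9.8 kcal/mol. On the size of the gap, the blind forecast of 3.5 kcal/mol for the gap by which the methyl-bearing carbon at sulfur path would lie below the other, both barriers taken in electronic energy above the separated molecules at ωB97M-V/def2-TZVP//B3LYP-D3(BJ)/def2-SVP in the gas phase, came out 1.3 kcal/mol too large, which counts as a hit.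

Now the saddle points themselves, one path at a time. By bond order is meant the Wiberg bond order in the IAO basis, at B3LYP-D3(BJ)/def2-SVP. How far has each new bond come on the methyl-bearing carbon at carbon path, with C6 meeting C7 and S5 meeting C3? C6-C7 has covered 30% of the way to its product bond order at the transition state of the methyl-bearing carbon at carbon path, and S5-C3 has covered 21% of the way to its product bond order. Averaged over the pair, on average the two forming bonds stand at 25% of their change in bond order. That same saddle point has a synchronicity of 0.82 at the transition state of the methyl-bearing carbon at carbon path.

Next comes the methyl-bearing carbon at sulfur path, with C6 meeting C3 and S5 meeting C7. C6-C3 has covered 30% of the way to its product bond order at the transition state of the methyl-bearing carbon at sulfur path, and S5-C7 has covered 23% of the way to its product bond order. Over the pair, on average the two forming bonds stand at 26% of their change in bond order. This saddle point has a synchronicity of 0.87 at the transition state of the methyl-bearing carbon at sulfur path.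

Setting the two structures side by side, the mean share of their change in bond order that the two forming bonds have made at the transition state of the methyl-bearing carbon at carbon path, 25%, and that at the transition state of the methyl-bearing carbon at sulfur path, 26%, are about the same. As for where they sit along their paths, the transition state is early in both paths.

What about the far end of each path, the two ring products? The reaction energy in electronic energy between the separate, relaxed molecules of the two sides at ωB97M-V/def2-TZVP//B3LYP-D3(BJ)/def2-SVP in the gas phase on the methyl-bearing carbon at carbon path, -51.7 kcal/mol, and that on the methyl-bearing carbon at sulfur path, -52.2 kcal/mol, are about the same.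

Back to the fork itself, and the plain result for these two routes. The methyl-bearing carbon at sulfur path is favoured over the methyl-bearing carbon at carbon path, of the paths computed, and the barrier in electronic energy above the separated molecules at ωB97M-V/def2-TZVP//B3LYP-D3(BJ)/def2-SVP in the gas phase of the methyl-bearing carbon at sulfur path lies 2.2 kcal/mol below that of the methyl-bearing carbon at carbon path. One more pair of barriers belongs beside that gap: the barrier in electronic energy above the separated molecules at B3LYP-D3(BJ)/def2-SVP in the gas phase on the methyl-bearing carbon at carbon path, 5.9 kcal/mol, is higher than that on the methyl-bearing carbon at sulfur path, 4.6 kcal/mol.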